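A: The forecaster saw the two drawn structures, `C/[CH:4]=[CH:9]\[C@@H:3](C)[C:5](N)=O` and `C/C=C/[C@@H](C)C(N)=O`, the list of bonds that change, and the method and medium. It saw no energy, no length and no bond order from the calculation.

B: What do the drawings say by themselves?

A: The carboxamide carbon C5 leaves C3 and arrives at C4, the other end of the three-carbon chain that runs through C9. C3-C5 breaks and C5-C4 forms. The double bond drawn between C9 and C4 in the reactant is drawn between C3 and C9 in the product. The reacting atoms C3, C9, C4 and C5 make a ring of four atoms at the transition state. The atoms are joined in the same way on both sides, and the alkene goes from cis to trans.

B: How did the forecaster get from that to the place of the transition state on the path?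

A: The forecaster reasoned that two molecules differing only in alkene geometry should lie close in energy. It reasoned that the transition state should then be central, with the two partial bonds alike. The forecaster pictured C5 bridging the two ends of the allyl unit, and it expected both contacts to be long and equal. The forecaster judged that the cis and trans difference would skew them only slightly.

B: And the barrier?

A: The forecaster thought a thermal shift of a carbon group across an allyl fragment should be intrinsically difficult. It expected a weakly bound arrangement with much radical character in both fragments. The forecaster argued that the carbonyl and the amino group would help C5 to spread spin or charge, but it expected that help to be limited. The methyl groups were expected to stabilise the allyl part mildly. The forecaster concluded that the cost should stay below that of complete homolysis.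

B: Then the geometry comes next. Where does the breaking bond start?

A: The optimised reactant has a C3-C5 distance of 1.54 Å at the reactant end of the path. At the saddle point the same pair of atoms shows a C3-C5 distance of 2.18 Å at the transition state. On this bond, the forecast of 2.15 Å for C3-C5 is 0.03 Å shorter than the calculated value and counts as a hit.

B: What about the contact to C4?

A: There the calculation finds a C5-C4 distance of 2.20 Å, and the path ends with a C5-C4 distance of 1.53 Å at the product end of the path. The blind forecast of 2.15 Å for C5-C4 at the transition state is 0.05 Å shorter than the calculated value and counts as a hit.

B: Lengths are one measure. How far have the bonds come in bond order?

A: A word on the measure: the bond orders are of Wiberg's kind, in the IAO basis and the charges are IAO charges, at B3LYP-D3(BJ)/def2-SVP. Computed in that way, C3-C5 stands at 73% of its change in bond order at the transition state, and C5-C4 stands at 25% of its change in bond order. The allyl part shows a C3-C9 bond order of 1.20 and a C9-C4 bond order of 1.17.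

B: What is the mean for the two bonds to C5?

A: In the calculation, the two forming and breaking bonds have made 49% of their change in bond order on average. As to where the saddle point lies on the path, the blind forecast that the transition state would be central holds: the transition state is central.

B: Does C5 change its charge on the way?

A: The reactant has C5 with a charge of 0.44 e at the reactant end of the path, and the saddle point has C5 with a charge of 0.46 e at the transition state.

B: That leaves the energies. What is the convention?

A: It is this: unless something else is named, an energy here is an electronic energy at ωB97M-V/def2-TZVP on geometries from B3LYP-D3(BJ)/def2-SVP in the gas phase, and a barrier is counted from the minimum at the reactant end of the path. The two ends of the path are separated by a -1.2 kcal/mol reaction energy in electronic energy between the minima at the two ends of the path at ωB97M-V/def2-TZVP//B3LYP-D3(BJ)/def2-SVP in the gas phase.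

B: How high is the climb?

A: The migration of C5 has a barrier in electronic energy above the minimum at the reactant end of the path at ωB97M-V/def2-TZVP//B3LYP-D3(BJ)/def2-SVP in the gas phase that comes to 80.8 kcal/mol. For that height, the blind forecast of 48.0 kcal/mol for the barrier in electronic energy above the minimum at the reactant end of the path at ωB97M-V/def2-TZVP//B3LYP-D3(BJ)/def2-SVP in the gas phase lies 32.8 kcal/mol under the calculated value.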